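Two molecules stand side by side, `COc1ccc([C:5](=[O:3])[SiH3:7])cc1` and `CC(C)(C)[C:5](=[O:3])[SiH3:7]`. Each has a carbonyl carbon, C5, double-bonded to the oxygen O3 and single-bonded to the silicon Si7, which carries three hydrogens. The third substituent on C5 is the one difference: a 4-methoxyphenyl ring in one member, a tert-butyl group in the other.

The step is drawn in `COc1ccc([C:5](=[O:3])[SiH3:7])cc1>>COc1ccc([C:5][O:3][SiH3:7])cc1`. Silicon moves from carbon to oxygen: the Si7-C5 bond breaks, the new Si7-O3 bond forms, and C5-O3 drops to a single bond. C5 ends with two neighbours, O3 and the varied group. The change therefore sits directly on a reacting atom, the one that gives up silicon.

What should the group on C5 do to the barrier? The forecaster reasoned that the barrier would depend on how well this group could support an electron-deficient, carbene-like carbon. It expected the 4-methoxyphenyl ring to conjugate with the empty orbital developing at C5 and to spread the deficit out to the methoxy oxygen. It thought that the tert-butyl group would offer only weak inductive donation and would bring no pi conjugation. The forecaster expected the 4-methoxyphenyl member to have the lower barrier, and it guessed a definite gap between the two.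

How high are the two barriers? What follows is electronic energy at ωB97M-V/def2-TZVP on geometries from B3LYP-D3(BJ)/def2-SVP in the gas phase wherever nothing else is named, with each barrier counted from the reactant at its lowest located minimum. On the ordering of the two members, the blind forecast that the 4-methoxyphenyl member would have the lower barrier holds: the barrier in electronic energy above the reactant at its lowest located minimum at ωB97M-V/def2-TZVP//B3LYP-D3(BJ)/def2-SVP in the gas phase for the tert-butyl member, 30.2 kcal/mol, is higher than that for the 4-methoxyphenyl member, 27.2 kcal/mol. The blind forecast of 5.0 kcal/mol for the gap by which the 4-methoxyphenyl member would lie below the other, both barriers taken in electronic energy above the reactant at its lowest located minimum at ωB97M-V/def2-TZVP//B3LYP-D3(BJ)/def2-SVP in the gas phase, came out 2.0 kcal/mol too large, which counts as a hit. Read from one member to the other, the barrier in electronic energy above the reactant at its lowest located minimum at ωB97M-V/def2-TZVP//B3LYP-D3(BJ)/def2-SVP in the gas phase of the 4-methoxyphenyl member lies 3.0 kcal/mol below that of the tert-butyl member.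

What happens to the bonds at each transition state? The group stands on C5, and the bond to ask about is Si7-C5. The bond orders are of Wiberg's kind, in the IAO basis, at B3LYP-D3(BJ)/def2-SVP. Si7-C5 has covered 53% of the way to its product bond order at the transition state of the 4-methoxyphenyl member, and Si7-C5 has covered 58% of the way to its product bond order at the transition state of the tert-butyl member.

What of the forming bond, and of how evenly the two bonds change? For Si7-O3 and for the pair of bonds, the two members are about the same in the mean share of their change in bond order that the two forming and breaking bonds have made, the share of its change in bond order that Si7-O3 has made and the synchronicity, all at the transition state.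

Where does each step end? Both products carry silicon on O3, and the reaction energy in electronic energy between the separate, relaxed molecules of the two sides at ωB97M-V/def2-TZVP//B3LYP-D3(BJ)/def2-SVP in the gas phase for the 4-methoxyphenyl member, 25.5 kcal/mol, is lower than that for the tert-butyl member, 28.9 kcal/mol.

How far does the gap between the members hang on the method? The barrier in electronic energy above the reactant at its lowest located minimum at B3LYP-D3(BJ)/def2-SVP in the gas phase for the tert-butyl member, 37.7 kcal/mol, is higher than that for the 4-methoxyphenyl member, 33.9 kcal/mol.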